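`c1cncc([C:3]#[N+:4][N-:10][C:5]2=[C:1]([CH3:8])CCC2)c1`

The bonds to be made and broken are H8-C3 and H8-C8, and both can be read off the drawing: `c1cncc([C:3]#[N+:4][N-:10][C:5]2=[C:1]([CH3:8])CCC2)c1>>c1cncc(/[CH:3]=[N:4]/[N:10]=[C:5]2/CCC[C:1]2=[CH2:8])c1`. As drawn, from left to right, this step is a [1,6] shift of hydrogen from a methyl group, cis to the dipole on the far carbon of the vinyl group, to the nitrile carbon of an N-vinyl nitrile imine, giving an azine. This shift is one of two rival steps of this nitrile imine, and this calculation does not show it to beat the other, ring closure to a 4H-pyrazole.

In the reactant, C3 carries a pyridine ring, attached through a ring carbon with one carbon between it and the ring nitrogen, and C3 holds no hydrogen. C3 is triply bonded to N4, which bears the formal positive charge, and N10 bears the formal negative charge. N10 is attached to C5, a carbon of a five-membered ring made up of C5, C1 and three methylene carbons. C5 and C1 are joined by the ring double bond, and C1 also carries the methyl carbon C8, whose three hydrogens include H8. H8 passes from C8 to C3, which leaves C8 with two hydrogens and C3 with one. The product is an azine and carries no formal charges. C8-C1 rises to a double bond, and C8 becomes a methylene end outside the ring. C5-N10 rises to a double bond, while C1-C5 drops to a single bond. N4-C3, drawn triple in the reactant, is drawn double in the product, where C3 bears the former H8, the pyridine ring and N4.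

The barriers told here are electronic energies, all at B3LYP-D3(BJ)/def2-SVP; each barrier stands above the reactant at its lowest located minimum; nothing was optimised in a solvent model: the gas-phase geometries are kept, and the energy in such a model is computed on them as they are. This step has a barrier of 25.4 kcal/mol in the gas phase and one of 24.8 kcal/mol in a conductor-like polarizable continuum model of acetonitrile: a change of -0.6 kcal/mol. Among the steps counted for the class, 99 in all, a median shift of -0.7 kcal/mol is found, and a span of -1.1 kcal/mol to -0.3 kcal/mol for eight of ten; this step, itself counted, lies within that span. With a further step of the class in view, the estimate of the barrier in the conductor-like model of acetonitrile is the value in the gas phase less 0.7 kcal/mol, the margin being 0.4 kcal/mol (so far does the span reach from its median); that margin is on the change of medium alone; with 0.4 kcal/mol of margin on 0.7 kcal/mol, eight cases of ten share the sign of the shift, while its size runs from -1.1 kcal/mol to -0.3 kcal/mol: which way is settled, how far is not. Worked through for this step, 25.4 kcal/mol less 0.7 kcal/mol equals 24.7 kcal/mol, while the conductor-like model of acetonitrile gives 24.8 kcal/mol, so that 0.1 kcal/mol lies between the two, inside the margin; without the 0.7 kcal/mol of the rule the gap is 0.6 kcal/mol.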